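`C[C:1]#[N+:3][O-:5].CCS(=O)(=O)[C:7]#[N:8]`

The bonds at stake run between the labelled atoms C1, N3, O5, C7 and N8 in `C[C:1]#[N+:3][O-:5].CCS(=O)(=O)[C:7]#[N:8]>>CCS(=O)(=O)[c:7]1[o:5][n:3][c:1](C)[n:8]1`. The step drawn here, read from left to right, is a 1,3-dipolar cycloaddition of a nitrile oxide to a nitrile.

The first partner, `C[C:1]#[N+:3][O-:5]`, is acetonitrile oxide, a chain of four heavy atoms: a methyl group on C1, C1 triply bonded to N3, and N3 singly bonded to O5. As drawn, N3 carries the formal plus charge and O5 the formal minus charge. The second partner, `CCS(=O)(=O)[C:7]#[N:8]`, is ethanesulfonyl cyanide. Its sulfur bears an ethyl group and two doubly bonded oxygens, and the fourth bond from sulfur goes to C7, the carbon of the cyano group. C7 is triply bonded to N8, and N8 has no other neighbour.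

Two bonds form, both between the partners. The new bond C1-N8 joins the methyl-bearing carbon of the nitrile oxide to the cyano nitrogen. The new bond O5-C7 joins the oxygen of the nitrile oxide to the cyano carbon. In the drawn product, C1-N3 drops to a double bond, and N8-C7 drops to a double bond.

The product, `CCS(=O)(=O)[c:7]1[n:8][c:1](C)[n:3][o:5]1`, has a new five-membered ring, running C7, O5, N3, C1, N8 and back to C7. The formal charges are gone. C1 now bears the methyl group and sits between N3 and N8, while C7 keeps the ethylsulfonyl group and sits between O5 and N8.

The geometries come from B3LYP-D3(BJ)/def2-SVP; the barriers, electronic energies in the gas phase, count from the separated molecules. -5.5 kcal/mol: by so much this step's barrier moves from B3LYP/def2-SVP, 9.6 kcal/mol, to B3LYP-D3(BJ)/def2-SVP, 4.1 kcal/mol. Among the 56 steps of its class computed alike the median move is -4.9 kcal/mol; between -5.7 kcal/mol and -4.2 kcal/mol lie eight of ten: this step lies inside that span. What to allow for on a next step of this class computed alike: 0.8 kcal/mol around the barrier at B3LYP/def2-SVP with the class's median added, as in eight of ten or more of these steps. For this step too the sum came within the allowance: 4.7 kcal/mol, 0.6 kcal/mol from its barrier at B3LYP-D3(BJ)/def2-SVP; without the median added the miss is 5.5 kcal/mol; this step is one of the 56 steps counted.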